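In the reactant `C/[N:6]=[C:7](\C)[O:2][c:4]1ccccc1-c1ccoc1`, N6 carries a methyl group and is double-bonded to C7. C7 carries a second methyl group and a single bond to O2, and O2 is joined to C4, a carbon of a six-membered all-carbon ring. The ring carbon next to C4 bears a five-membered furan ring, attached through a furan carbon that has no bond to the furan oxygen. O2, C7 and N6 make up an imidate unit with C4 on its oxygen end, so C4 and N6 are three bonds apart along the chain through O2 and C7.

In the product `C[N:6]([C:7](C)=[O:2])[c:4]1ccccc1-c1ccoc1`, N6 holds three single bonds: to its methyl group, to C7 and to C4. C7 is now the carbonyl carbon of an amide, with O2 as the carbonyl oxygen and its methyl group still in place. Set side by side, the two drawings differ only in the links among these four atoms. The aryl group has passed from oxygen to nitrogen: its carbon-oxygen bond is lost and a new carbon-nitrogen bond stands in its place. The imidate unit answers with a swap of its double bond, from the nitrogen end of C7 to the oxygen end. C4 keeps its ring bonds and exchanges one outside neighbour for another. Both methyl groups stay on their atoms, the bond between the two rings stays, the furan ring stays intact, and the furan-bearing carbon remains next to C4. Neither side carries a formal charge. How high is the barrier for this shift?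

No structure was relaxed in a solvent: each number there rests on single points at the gas-phase geometries and is set against the gas phase; energies are electronic, at B3LYP-D3(BJ)/def2-SVP, the barrier counted from the minimum at the reactant end of the path; 0.5 kcal/mol or less counts as about the same. The calculation gives this shift a barrier of 40.0 kcal/mol in the gas phase. Acetonitrile lowers the barrier by 1.3 kcal/mol in the conductor-like model and lowers it by 1.8 kcal/mol in SMD. Toluene lowers the barrier by 0.7 kcal/mol in the conductor-like model and lowers it by 1.4 kcal/mol in SMD. Acetonitrile leaves the barrier 0.6 kcal/mol below where toluene leaves it, both in the conductor-like model. Charges are IAO charges. The labelled atoms are, as drawn, the ring carbon C4, the oxygen O2, the imidate carbon C7 and the nitrogen N6: C4-N6 forms, C4-O2 breaks, O2-C7 rises to a double bond and C7-N6 drops to a single bond. The labelled atoms bear about as much charge, whatever its sign, at the transition state as at the reactant end of the path. Of every 100 steps computed alike whose labelled atoms bear about as much charge, signs aside, at the transition state, acetonitrile in the conductor-like model lowers the barrier in 46, leaves it about the same in 36 and raises it in 18: this step is one of the 46 with the lower barrier; in SMD acetonitrile lowers this step's barrier.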